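In `C/[C:1](O)=[CH:4]\O[CH2:2]C`, C1 carries a hydroxyl group and a methyl group and is doubly bonded to C4, which carries one hydrogen and the ether oxygen. That oxygen links C4 to C2, which bears a methyl group and the hydrogen H2. In `[NH:9]=[CH2:5]`, the methylene carbon C5 is doubly bonded to N9, which carries one hydrogen. The step as drawn is `C/[C:1](O)=[CH:4]\O[CH2:2]C.[NH:9]=[CH2:5]>>C[C:1](O)([CH2:5][NH2:9])[CH:4]1O[CH:2]1C`. The new bonds are C4-C2, N9-H2 and C1-C5, and C2-H2 breaks. C5-N9 drops to a single bond, and C1-C4 drops to a single bond. The product has a three-membered ring of C4, C2 and the ether oxygen. In the transition state the reacting atoms form a ring of six atoms.

From these structures one would expect attack of C1 on C5 to be the first and hardest motion. The forecaster reasoned that this attack would ask N9 to accept negative charge and would shift positive character onto C4. The ether oxygen should stabilise that centre. The forecaster reasoned that only then would the other changes have a driving force. N9 would now be basic and should pull H2 from C2, and the electron pair left behind should close C2 onto C4. Two stages through one saddle point should result, with C1-C5 formation leading and the coupled hydrogen shift and ring closure coming behind it. The forecaster expected a late transition state with C1-C5 largely formed and the charge separation already developed. The barrier should be high because a neutral enol would add to a neutral imine with no acid present. The same transition state would also have to organise the hydrogen transfer.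

For the numbers along the path, energies are given in electronic energy at B3LYP-D3(BJ)/def2-SVP in the gas phase, unless something else is named, and a barrier is counted from the complex of the two partners. By bond order is meant the Wiberg bond order in the IAO basis, by charge the IAO charge. Where does the transition state lie? The transition state lies at 48% of the stretch of the path in which the bonds change. Around H2, C1 and C4, at 48% of the stretch of the path in which the bonds change the electronic energy at B3LYP-D3(BJ)/def2-SVP in the gas phase is 60.6 kcal/mol above the complex of the two partners, with C4-C2 at 1.96 Å (bond order 0.35), N9-H2 at 1.25 Å (0.50), C1-C5 at 2.09 Å (0.41), C2-H2 at 1.43 Å (0.40). The climb comes out as a barrier in electronic energy above the complex of the two partners at B3LYP-D3(BJ)/def2-SVP in the gas phase that comes to 60.6 kcal/mol, set beside a barrier in electronic energy above the complex of the two partners at ωB97M-V/def2-TZVP//B3LYP-D3(BJ)/def2-SVP in the gas phase that comes to 65.0 kcal/mol. The blind forecast of 40.0 kcal/mol for the barrier in electronic energy above the complex of the two partners at B3LYP-D3(BJ)/def2-SVP in the gas phase came out 20.6 kcal/mol too low. As for the place of the saddle point, the blind forecast that the transition state would be late does not hold: judged by how far the bond changes have come, the transition state is central.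

Do the bonds change together or one after the other? The forecast that the path would run in two stages does not hold: along the path the bonds change in one stage. C1-C5 reaches half of its change at 51% of the stretch of the path in which the bonds change, and N9-H2 reaches half of its change at 47% of that stretch. On the sequence, the blind forecast that C1-C5 would change before N9-H2 along the path stays open: the calculation does not settle it.

Then, at C2, C4 and N9, at 98% of the stretch of the path in which the bonds change the electronic energy at B3LYP-D3(BJ)/def2-SVP in the gas phase is 11.8 kcal/mol above the complex of the two partners, with C4-C2 at 1.63 Å (bond order 0.91), N9-H2 at 1.01 Å (0.89), C1-C5 at 1.72 Å (0.87), C2-H2 at 1.94 Å (0.03). The point at 98% of that stretch is not the path's end: its energy stands 27.8 kcal/mol above the minimum at the product end of the path. The step has a reaction energy in electronic energy between the minima at the two ends of the path at B3LYP-D3(BJ)/def2-SVP in the gas phase that comes to -16.0 kcal/mol.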